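Student: What does this step do to its atoms, and what margin belongs on a further step of its class?

Tutor: Take the groups from the drawing: `CC(C)C[S@@:7]([S:1][CH3:6])=[O:4]>>[CH2:6]=[S:1].CC(C)C[S:7][OH:4]`. As drawn, from left to right, this step is a syn elimination of a thiosulfinate over five centres, giving a thiocarbonyl compound and a sulfenic acid. The reactant `[CH3:6][S:1][S@@:7](=[O:4])CC(C)C` has two sulfur atoms bonded to each other. S7 carries the oxygen O4 and an isobutyl group, attached through its methylene carbon, and S7 is a stereocentre as drawn. S1 carries the methyl carbon C6, and H6 is one of the three hydrogens on C6. The five centres are C6, H6, O4, S7 and S1. On the product side stand two separate molecules: the thiocarbonyl compound `[CH2:6]=[S:1]`, made of C6 with two hydrogens and S1, and the sulfenic acid `CC(C)C[S:7][OH:4]`, with the isobutyl group on S7 and a hydroxyl oxygen O4. The H6-O4 bond is new. The H6-C6 bond and the S1-S7 bond are gone. C6-S1 rises to a double bond, and S7-O4 drops to a single bond.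

Electronic energies in the gas phase are used throughout; reaction energies are differences between the separate, relaxed molecules of the two sides; both levels are run on one set of geometries, from B3LYP-D3(BJ)/def2-SVP. At B3LYP-D3(BJ)/def2-SVP this step's reaction energy is 21.5 kcal/mol; at ωB97M-V/def2-TZVP it is 26.3 kcal/mol: a shift of +4.8 kcal/mol. For this class (96 counted steps), the shift has its median at +4.5 kcal/mol; +2.8 kcal/mol to +6.2 kcal/mol holds eight of ten; among those counted, this step lies inside that span. Given a further step of the class, the class's rule gives that step's reaction energy at ωB97M-V/def2-TZVP as the one at B3LYP-D3(BJ)/def2-SVP plus 4.5 kcal/mol, allowing 1.7 kcal/mol, that span's farthest reach from its median; the margin tells how well the one level can stand in for the other in this class, not how accurate either is. This step by the rule: 21.5 kcal/mol plus 4.5 kcal/mol comes to 26.0 kcal/mol; the value computed at ωB97M-V/def2-TZVP is 26.3 kcal/mol; the two values lie 0.3 kcal/mol apart, inside the margin; the rule aside, 4.8 kcal/mol separates the value at B3LYP-D3(BJ)/def2-SVP from the value at ωB97M-V/def2-TZVP.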